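`C=C[N:8]=[N+:1]=[N-:4].C[C:5](C)=[CH2:2]>>C=C[N:8]1[N:1]=[N:4][CH2:2][C:5]1(C)C`

`C[N:8]=[N+:1]=[N-:4].C[C:5](C)=[CH2:2]>>C[N:8]1[N:1]=[N:4][CH2:2][C:5]1(C)C`

The pair shown is made of two reactions of a single class: each time, from left to right as drawn, a 1,3-dipolar cycloaddition of an azide to an alkene.

Constant across the pair: in both the vinyl member and the methyl member, the left-hand side holds the alkene, with a C5-C2 double bond, a methylene end at C2 and two methyl groups on C5. Beside it stands an azide chain N8, N1, N4, with a formal plus on N1 and a formal minus on N4. The right-hand side is one molecule with no formal charges, built on a ring of five atoms: N8, N1, N4, C2, C5. The new bonds, identical in both members, are N8-C5 and N4-C2. N8-N1 drops to a single bond, and C5-C2 drops to a single bond. The one group changed is the substituent on N8: a vinyl group in the vinyl member, a methyl group in the methyl member. On each side it sits directly on N8, an atom whose bonds change; on the right-hand side N8 is a ring atom.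

Neither the level nor the medium changes: each number is a reaction energy at B3LYP-D3(BJ)/def2-SVP in the gas phase; reactants and products keep the structures optimised at B3LYP-D3(BJ)/def2-SVP, where their harmonic frequencies are computed as well; right-hand side less left-hand side, taken between the separate, relaxed molecules of the two sides: that is either member's reaction energy; reaction energies are ranked with their signs, the more negative being the lower, and not ranked at 1.0 kcal/mol or less apart; in the free energies the temperature is 298.15 K and each molecule is an ideal gas at 1 atm; where two molecules become one, the free motion of two is traded for vibration in one, and the entropy so lost puts the reaction energy in free energy above the electronic one.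

The reaction energies in electronic energy are -28.4 kcal/mol (the vinyl member) and -27.8 kcal/mol (the methyl member), 0.6 kcal/mol from each other: no lower member is named.

For the reaction energy in free energy the calculation returns -11.6 kcal/mol for the vinyl member and -10.2 kcal/mol for the methyl member: a difference of 1.4 kcal/mol, and the vinyl member lies lower.

On paper, the methyl member's reaction forwards and the vinyl member's backwards add up to an exchange, whose energy is the methyl member's reaction energy less the vinyl member's.

The shifts from electronic energy to free energy are +16.8 kcal/mol (the vinyl member) and +17.6 kcal/mol (the methyl member): the difference goes from +0.6 kcal/mol to +1.4 kcal/mol, a change of 0.8 kcal/mol.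

Within the class (490 counted pairs from 505 reactions), one reaction energy shifts by 17.6 kcal/mol and a pair's difference by 0.4 kcal/mol (median sizes); in eight pairs out of ten the difference changes by 0.7 kcal/mol at most; a lower member is named in electronic energy in 350 pairs; in free energy that member stays lower in 320, gives way in 1, and the call is too close in 29; the pairs counted for the class include this pair.

Looking ahead to the next pair of this class, the difference in free energy can be put equal to the one in electronic energy, a rule that is off by 0.7 kcal/mol or less eight times out of ten; of the 350 ranked pairs the ranking survives in 320; single reaction energies are shifted at least twice as much, 17.6 kcal/mol against 0.4 kcal/mol in the median; what is measured is the change of the kind of energy, not the error of the harmonic treatment.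

Held against that rule, this pair's difference changes by 0.8 kcal/mol, outside the rule's 0.7 kcal/mol; in electronic energy no lower member can be named, while in free energy the vinyl member lies lower.

How often such an estimate holds was counted on some computed cases of the class; for further cases it may hold less often.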